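If the structures stay fixed, how far does the barrier of this step differ from level to level?

Look at the step as drawn, `CO[C@H:3]([CH:8]=[CH2:2])[C@@H:6](C(F)(F)F)[CH:1]=[CH2:4]>>CO/[CH:3]=[CH:8]\[CH2:2][CH2:4]/[CH:1]=[CH:6]/C(F)(F)F`, and at the groups on its reacting atoms. C3 carries a methoxy group and a vinyl group made of C8 and C2, with C2 as the methylene end. Its neighbour C6 carries a trifluoromethyl group and a vinyl group made of C1 and C4, with C4 as the methylene end. Going from left to right, C2-C4 forms and C3-C6 breaks. C8-C3 rises to a double bond, C6-C1 rises to a double bond, C2-C8 drops to a single bond and C1-C4 drops to a single bond. As drawn, from left to right, this step is a Cope rearrangement. At the saddle point the reacting atoms form a ring of six atoms, in a chair shape.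

The saddle point and the minima on both sides were optimised at B3LYP-D3(BJ)/def2-SVP, and every other level is a single point on those geometries. For the energies, the level is B3LYP-D3(BJ)/def2-SVP in the gas phase, the energies are given in electronic energy and a barrier is counted from the reactant at its lowest located minimum, unless something else is named. What does each of the other levels do to the barrier, and how high is the barrier at each of them?

Begin with a new basis set under the same functional: set against B3LYP-D3(BJ)/def2-SVP, B3LYP-D3(BJ)/6-31G(d)//B3LYP-D3(BJ)/def2-SVP moves the barrier, counted from the reactant at its lowest located minimum, by 0.5 kcal/mol: the two values count as about the same; both barriers are in electronic energy in the gas phase. On that basis set, a different functional comes next: set against B3LYP-D3(BJ)/def2-SVP, M06-2X/6-31G(d)//B3LYP-D3(BJ)/def2-SVP raises the barrier, counted from the reactant at its lowest located minimum, by 5.5 kcal/mol; both barriers are in electronic energy in the gas phase. Now a third functional, back on the basis set of the geometry's own level: set against B3LYP-D3(BJ)/def2-SVP, PBE0-D3(BJ)/def2-SVP//B3LYP-D3(BJ)/def2-SVP raises the barrier, counted from the reactant at its lowest located minimum, by 2.6 kcal/mol; both barriers are in electronic energy in the gas phase. That functional on a new basis set is the next case: set against B3LYP-D3(BJ)/def2-SVP, PBE0-D3(BJ)/def2-TZVP//B3LYP-D3(BJ)/def2-SVP raises the barrier, counted from the reactant at its lowest located minimum, by 2.0 kcal/mol; both barriers are in electronic energy in the gas phase. On this basis set stands the remaining level: set against B3LYP-D3(BJ)/def2-SVP, ωB97X-D/def2-TZVP//B3LYP-D3(BJ)/def2-SVP raises the barrier, counted from the reactant at its lowest located minimum, by 7.6 kcal/mol; both barriers are in electronic energy in the gas phase.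

What, then, are the barriers themselves? In the same order of levels, keeping the structures of the saddle point and of the minima on both sides as B3LYP-D3(BJ)/def2-SVP gave them, the barrier in electronic energy above the reactant at its lowest located minimum in the gas phase is 28.6 kcal/mol at B3LYP-D3(BJ)/def2-SVP, 28.1 kcal/mol at B3LYP-D3(BJ)/6-31G(d), 34.1 kcal/mol at M06-2X/6-31G(d), 31.2 kcal/mol at PBE0-D3(BJ)/def2-SVP, 30.6 kcal/mol at PBE0-D3(BJ)/def2-TZVP and 36.2 kcal/mol at ωB97X-D/def2-TZVP.

And what separates the two ends of the step? The geometry's own level has a -7.1 kcal/mol reaction energy between the reactant and the product, each at its lowest located minimum, in electronic energy at B3LYP-D3(BJ)/def2-SVP in the gas phase. Beside it stands a -7.2 kcal/mol reaction energy between the reactant and the product, each at its lowest located minimum, in electronic energy at B3LYP-D3(BJ)/6-31G(d)//B3LYP-D3(BJ)/def2-SVP in the gas phase. Next comes a -5.2 kcal/mol reaction energy between the reactant and the product, each at its lowest located minimum, in electronic energy at M06-2X/6-31G(d)//B3LYP-D3(BJ)/def2-SVP in the gas phase. Then there is a -7.3 kcal/mol reaction energy between the reactant and the product, each at its lowest located minimum, in electronic energy at PBE0-D3(BJ)/def2-SVP//B3LYP-D3(BJ)/def2-SVP in the gas phase. After that stands a -7.5 kcal/mol reaction energy between the reactant and the product, each at its lowest located minimum, in electronic energy at PBE0-D3(BJ)/def2-TZVP//B3LYP-D3(BJ)/def2-SVP in the gas phase. The series closes with a -6.8 kcal/mol reaction energy between the reactant and the product, each at its lowest located minimum, in electronic energy at ωB97X-D/def2-TZVP//B3LYP-D3(BJ)/def2-SVP in the gas phase.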